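`CO[C:8](C)=[C:5]=O.FC(F)(F)c1cccc([CH:9]=[O:4])c1>>CO[C@:8]1(C)[C:5](=O)[O:4][C@H:9]1c1cccc(C(F)(F)F)c1`

`CO[C:8](C)=[C:5]=O.FC(F)[CH:9]=[O:4]>>CO[C@@:8]1(C)[C:5](=O)[O:4][C@@H:9]1C(F)F`

Each of the two reactions drawn here, read from left to right, is a [2+2] cycloaddition of a ketene with a carbonyl compound to a beta-lactone.

The 3-(trifluoromethyl)phenyl member and the difluoromethyl member share one ketene, methoxy(methyl)ketene: C8 carries a methoxy group and a methyl group and is double-bonded to C5, and C5 is double-bonded to the ketene oxygen. The partner in each member is an aldehyde, with C9 double-bonded to O4 and carrying one hydrogen. The bond changes are the same in both members. C8-C9 forms, joining the disubstituted ketene carbon to the aldehyde carbon, and C5-O4 forms, joining the central ketene carbon to the aldehyde oxygen. C8-C5 drops to a single bond, and C9-O4 drops to a single bond; both atom pairs stay connected, and no bond is drawn as breaking. The one group that differs stands on C9, an atom that gains a bond. In the 3-(trifluoromethyl)phenyl member, this group is a benzene ring bonded to C9, with a trifluoromethyl group meta to the point of attachment. In the difluoromethyl member, it is a single carbon bonded to C9 and bearing two fluorine atoms and one hydrogen. Each product carries a four-membered ring. The ring runs C8, C5, O4, C9, with C9 bonded to C8. C5 is a carbonyl carbon, O4 is the ring oxygen, C8 retains the methoxy and methyl groups, and C9 retains its hydrogen and the varied group. C8 and C9 are both drawn as stereocentres of defined configuration.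

The kind of energy and the medium stay the same throughout: electronic energy, in the gas phase; gaps of 1.0 kcal/mol or less are left uncalled; either member's barrier starts from the separated molecules; the energies at both levels rest on the geometries optimised at B3LYP-D3(BJ)/def2-SVP. At B3LYP-D3(BJ)/def2-SVP one finds a barrier of 8.6 kcal/mol for the 3-(trifluoromethyl)phenyl member and of 8.7 kcal/mol for the difluoromethyl member: 0.1 kcal/mol apart, and so too close to call. The 3-(trifluoromethyl)phenyl member's barrier stands at 14.9 kcal/mol and the difluoromethyl member's at 13.7 kcal/mol at ωB97M-V/def2-TZVP, a gap of 1.2 kcal/mol with the difluoromethyl member as the lower. Set against B3LYP-D3(BJ)/def2-SVP, ωB97M-V/def2-TZVP moves the 3-(trifluoromethyl)phenyl member's barrier by +6.3 kcal/mol and the difluoromethyl member's by +5.0 kcal/mol; the gap between the two, counted as the difluoromethyl member's barrier less the 3-(trifluoromethyl)phenyl member's, changes from +0.1 kcal/mol to -1.2 kcal/mol, by 1.3 kcal/mol. With 461 pairs of 357 reactions of this class counted, a barrier's move has a median size of 4.7 kcal/mol, a gap's move one of 0.7 kcal/mol, and eight of ten gaps move by no more than 1.5 kcal/mol; the order that is called at B3LYP-D3(BJ)/def2-SVP, in 338 pairs, stands at ωB97M-V/def2-TZVP in 306, is turned round in 4 and is too close to call in 28; the count takes in this pair too. Turning to a further pair of the class, what the gap is at B3LYP-D3(BJ)/def2-SVP serves as the estimate at ωB97M-V/def2-TZVP, and eight of ten stay within 1.5 kcal/mol of that; against a gap's 0.7 kcal/mol, a barrier's own median move is 4.7 kcal/mol: twice as much or more; these numbers are on the change of level alone, not on how true either level is. This pair's gap moves by 1.3 kcal/mol, within the allowance of 1.5 kcal/mol; and an order that cannot be called at B3LYP-D3(BJ)/def2-SVP is called at ωB97M-V/def2-TZVP: the lower barrier is the difluoromethyl member's.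

How often such an estimate holds was counted on some computed cases of the class; for further cases it may hold less often.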